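`C1([N:2]2[C:4](=C(COC(C)=[O:9])CS(=O)([C@@H]2[C@H]1OC)=O)[C:5]([N:7]1[CH2:8][C@H]([OH:6])C[CH2:3]1)=[O:1])=O`

We start with what surrounds C5 on the board: it holds the carbonyl oxygen O1, the alkene carbon C4 of a six-membered sulfone ring, and the nitrogen N7 of a five-membered hydroxypyrrolidine. Here is the whole molecule: `C1([N:2]2[C:4](=C(COC(C)=[O:9])CS(=O)([C@@H]2[C@H]1OC)=O)[C:5]([N:7]1[CH2:8][C@H]([OH:6])C[CH2:3]1)=[O:1])=O` The moving part is C5-N7, and N7 carries the methylenes C3 and C8. The step is a rotation around the carbon-nitrogen bond of a tertiary amide. We also mark the four-membered lactam fused to the sulfone ring, the acetoxymethyl arm on the alkene carbon bonded to C4, and the hydroxyl on the ring carbon bonded to C8. OrbMol v2 (a neural network potential) produced both energies and geometries.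

The forecaster reasoned that turning the bond broke the donation of the N7 lone pair into the carbonyl, and that a good ring amine donor with a nearly flat nitrogen argued for a fairly high barrier. Against that, the forecaster counted the gas phase, which offered no stabilisation to the polar form, and the alkene carbon C4, which crowded the starting geometry. The forecaster judged that the carbonyl was probably twisted out of the alkene plane, leaving little competition from that side, while the electron-poor sulfone ring slightly strengthened the donation. For the two end states the forecaster saw only an exchange of two similar methylenes, with the hydroxyl able to lean toward O1 at the outset for a weak hydrogen bond, and placed the finish slightly above the outset. At the top, the forecaster pictured the moving bond as almost a single bond between a carbonyl carbon and a pyramidal amine nitrogen.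

Now we read the calculation. The potential was built to copy ωB97M-V/def2-TZVPD. We walk the path on the board, geometry first. At the outset C8 stands on the side of O1, and at the finish C3 does. The dihedral angle O1-C5-N7-C3 is about -170° at the outset, 61° at the top and about 0° at the finish, and at the outset the dihedral angle O1-C5-N7-C8 is about -10°, at the top -54°, at the finish about -160°. At the top C8 and C3 straddle the carbonyl plane and lean toward O1. C5-N7 goes from 1.35 Å at the outset to 1.43 Å at the top and to 1.35 Å at the finish, and the forecast of 1.45 Å for the axis at the saddle point came out 0.02 Å too long. The angle sum at N7 goes from 357° at the outset to about 325° at the top and to 357° at the finish. We add two further tracks: C5-O1 is 1.22 Å at the outset, 1.20 Å at the top and 1.21 Å at the finish, and at the top C5-C4 measures 1.50 Å; it is 1.51 Å at the outset and 1.51 Å at the finish. A turn about C4-C5 comes with the motion, and the tilt about C4-C5, counted from flat, reads about 15° at the top, against about 45° at the outset and about 45° at the finish. We turn to the hydroxyl and the acetate arm: H6···O9 is 2.0 Å at the outset, 6.7 Å at the top and 4.5 Å at the finish.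

The zero is the starting minimum, in gas-phase electronic energy. The path climbs to a saddle point 24.3 kcal/mol above the start. The path began from a single starting conformer. The forecast of 15.0 kcal/mol for the barrier came out 9.3 kcal/mol too low. The step ends 7.8 kcal/mol above its start, which leaves 16.5 kcal/mol for the reverse step. For the end minus the start the guess came to 0.7 kcal/mol, 7.1 kcal/mol too low. Only one of the two ways over the top was followed.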